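What could a forecaster see here, and what could it not? It saw the structures, the bonds that change, the level and the medium; of the calculation's numbers it saw none. The reaction as drawn is `Fc1ccc([N:8]=[N+:3]=[N-:4])cc1.Br[C:6]#[CH:2]>>Fc1ccc(-[n:8]2[n:3][n:4][c:6](Br)[cH:2]2)cc1`. The step drawn here, read from left to right, is a 1,3-dipolar cycloaddition of an azide to an alkyne. Partner A is `[N-:4]=[N+:3]=[N:8]c1ccc(F)cc1`, which bears N3, N4 and N8, and partner B is `[CH:2]#[C:6]Br`, which bears C2 and C6. The fluorophenyl ring sits on N8, the bromine sits on C6, and C2 carries the hydrogen. The product holds a five-membered ring. N8-C2 and N4-C6 are the new bonds that close it.

The forecaster mistakenly reasoned that the aryl group would make N4 the more nucleophilic end of the azide, when that end is in fact the substituted nitrogen, N8. It thought that the bromine would make C6 the carbon most receptive to that approach. The forecaster expected the N4-C6 contact to be the more advanced one, and it expected N8-C2 to lag. It reasoned that the halogen should bring the barrier somewhat below that of an unactivated alkyne with an aryl azide. The forecaster expected a strongly exothermic ring closure, and it concluded that the transition state should be central.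

What has to be known first is the geometry: how far apart do the reacting atoms stand? The optimised structure has N8-C2 measuring 2.19 Å at the transition state. The forecast of 2.32 Å for N8-C2 turned out 0.13 Å too long, which counts as a hit. The other new bond shows N4-C6 measuring 2.21 Å. The forecast of 2.18 Å for N4-C6 turned out 0.03 Å too short, which counts as a hit. Where do these two contacts end up? The path closes with N8-C2 measuring 1.36 Å at the product end of the path and N4-C6 measuring 1.36 Å.

How much bond stands behind those distances? A distance cannot answer that, so the question needs a second measure. The charges are IAO charges and the bond orders are of Wiberg's kind, in the IAO basis, at B3LYP-D3(BJ)/def2-SVP. The calculation reports a bond order of 0.27 for N8-C2 at the transition state and a bond order of 0.28 for N4-C6. The bonds inside the partners carry a bond order of 2.16 for N3-N4 and a bond order of 2.52 for C2-C6.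

What share of the journey do those orders represent? N8-C2 stands at 22% of its change in bond order, and N4-C6 stands at 21% of its change in bond order. N8-C2 and N4-C6 are about equally far along at the transition state. The two forming bonds have made 21% of their change in bond order on average at the transition state. Does the path hide a stopping place? Along the path the bonds change in one stage. Where, then, does the transition state stand on this path? The blind forecast that the transition state would be central does not hold: this is an early transition state.

That leaves the energy, and a sceptic wants to know the terms of the convention before trusting any figure. Here the level is ωB97M-V/def2-TZVP//B3LYP-D3(BJ)/def2-SVP in the gas phase, energies are told in electronic energy and a barrier is measured from the separated molecules, save where something else is named. What is paid to bend the two molecules, and what comes back from their contact? The 17.4 kcal/mol of electronic energy to distort partner A, the 9.3 kcal/mol of electronic energy to distort partner B and the electronic interaction energy of -11.2 kcal/mol between them add up to the barrier of 15.5 kcal/mol in electronic energy above the separated molecules at B3LYP-D3(BJ)/def2-SVP in the gas phase. How high is the step on the convention named above? The calculation arrives at a barrier that comes to 20.7 kcal/mol in electronic energy above the separated molecules at ωB97M-V/def2-TZVP//B3LYP-D3(BJ)/def2-SVP in the gas phase. The blind forecast of 23.0 kcal/mol for the barrier in electronic energy above the separated molecules at ωB97M-V/def2-TZVP//B3LYP-D3(BJ)/def2-SVP in the gas phase turned out 2.3 kcal/mol too high.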